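`C[Se:2]C1CC1.C[C:8](=[O:7])[O:4][OH:9]`

Which bonds change, and between which named atoms, when the two molecules on the left of this step turn into the two on the right? Se2 carries a methyl group and a cyclopropyl group; O9 carries H9 and is joined to O4, and O4 stands on C8, which also bears a methyl group and O7: `C[Se:2]C1CC1.C[C:8](=[O:7])[O:4][OH:9]>>C[Se@@:2](C1CC1)=[O:9].C[C:8]([OH:7])=[O:4]`. The step drawn here, read from left to right, is an oxidation of a selenide to the selenoxide by a peracid. The molecule with Se2 is the selenide, its selenium having two bonds, both to carbon. The molecule with C8 is the peracid, peracetic acid, with C8 double-bonded to O7. On the right stand the selenoxide, in which Se2 bears O9 through a double bond, and acetic acid, in which the former H9 sits on O7 and O4 is the carbonyl oxygen. O9 passes from O4 to Se2: Se2-O9 forms and O9-O4 breaks. H9 passes from O9 to O7: H9-O7 forms and O9-H9 breaks. At C8, C8-O7 drops to a single bond and O4-C8 rises to a double bond. Se2 is drawn as a stereocentre in the selenoxide, with methyl, cyclopropyl and O9 as its three substituents. Both levels are run on one set of geometries, from B3LYP-D3(BJ)/def2-SVP; the energies are electronic, in the gas phase; reaction energies are differences between the separate, relaxed molecules of the two sides. For this step the calculation gives a reaction energy of -26.8 kcal/mol at B3LYP-D3(BJ)/def2-SVP and of -33.4 kcal/mol at B3LYP-D3(BJ)/def2-TZVP, a shift of -6.6 kcal/mol. Within the class, over 36 counted steps, the median shift is -7.0 kcal/mol, with eight of ten between -7.6 kcal/mol and -5.9 kcal/mol; this step, one of those counted, lies inside that span. For a further step of this class, the reaction energy at B3LYP-D3(BJ)/def2-TZVP is estimated as the one at B3LYP-D3(BJ)/def2-SVP less 7.0 kcal/mol, usually to within 1.1 kcal/mol, that span's farthest reach from its median; it is the shift's spread that the margin measures: how near either level comes to the true value is another matter. On this step: -26.8 kcal/mol less 7.0 kcal/mol gives -33.8 kcal/mol, where B3LYP-D3(BJ)/def2-TZVP gives -33.4 kcal/mol; 0.4 kcal/mol apart, inside the margin.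

How often such an estimate holds was counted on some computed cases of the class; for further cases it may hold less often.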